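Let us start with what stands on the board. The diene `C[C:1]1=[CH:6][CH:2]=[CH:8]C1` is a ring of five carbons, and its diene ends are C1 and C8. C1 carries a methyl group, C8 carries only hydrogen, and C6 and C2 sit between them. The partner is `O=[N+]([O-])[CH:9]=[CH2:4]`: C9 bears the nitro group, and C4 is a plain methylene end.

Two new carbon-carbon bonds have to be made, and there are two ways to pair the ends. In the ortho pairing C1-C9 forms and C8-C4 forms, which puts the nitro-bearing carbon next to the methyl-bearing one in the product. In the meta pairing C1-C4 forms and C8-C9 forms. In every case C6-C2 rises to a double bond, while the two diene double bonds and the alkene double bond become single. Each pairing comes in an endo and an exo form, which gives four paths, all through a ring of six reacting atoms. For the exo meta path the whole reaction is `C[C:1]1=[CH:6][CH:2]=[CH:8]C1.O=[N+]([O-])[CH:9]=[CH2:4]>>C[C@:1]12C[C@H:8]([CH:2]=[CH:6]1)[C@@H:9]([N+](=O)[O-])[CH2:4]2`, and the endo ortho product is `C[C@@]12C=C[C@@H](C[C@H]1[N+](=O)[O-])C2`.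

What would one expect from the structures alone? The forecaster reasoned that the methyl group on C1 pushes the reacting orbital of the diene toward C8. It reasoned that the nitro group leaves C4 as the atom of the alkene that seeks electrons. The ortho pairing should then join the two best-suited ends, and the meta pairing was mistakenly expected to set the poorer ends against each other, when in fact it joins each poorer end to a better one. The forecaster thought that the endo arrangement would gain from contact between the nitro group and the remaining diene carbons. It expected that this gain would be smaller than the gap between the two pairings.

Before any energy goes on the board, our convention: energies are given in electronic energy at ωB97M-V/def2-TZVP//B3LYP-D3(BJ)/def2-SVP in the gas phase, unless something else is named, and a barrier is counted from the separated molecules. On the order of the four barriers, the blind forecast that the barriers would rise in the order the endo ortho path, the exo ortho path, the endo meta path and the exo meta path holds as far as the calculation tells them apart: in rising order of the barrier in electronic energy above the separated molecules at ωB97M-V/def2-TZVP//B3LYP-D3(BJ)/def2-SVP in the gas phase: the endo ortho path, 8.3 kcal/mol; the exo ortho path, 9.7 kcal/mol, and the endo meta path, 9.8 kcal/mol, about the same; the exo meta path, 11.4 kcal/mol.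

Now the verdict for the two ortho paths. At the level just named, the endo ortho path is favoured over the exo ortho path, of the paths computed, and the barrier in electronic energy above the separated molecules at ωB97M-V/def2-TZVP//B3LYP-D3(BJ)/def2-SVP in the gas phase of the exo ortho path lies 1.4 kcal/mol above that of the endo ortho path. We say it openly among ourselves: the levels tried are divided on the name of the winner, and the verdict belongs to the level named beside it. At the geometry's own level the endo ortho path has a barrier of 1.6 kcal/mol in electronic energy above the separated molecules at B3LYP-D3(BJ)/def2-SVP in the gas phase on the endo ortho path. The exo ortho path has a barrier of 1.3 kcal/mol in electronic energy above the separated molecules at B3LYP-D3(BJ)/def2-SVP in the gas phase on the exo ortho path. Across all four paths the calculation gives a range of 3.1 kcal/mol between the lowest and the highest value of the barrier in electronic energy above the separated molecules at ωB97M-V/def2-TZVP//B3LYP-D3(BJ)/def2-SVP in the gas phase in the series.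

Do the products tell the paths apart? We find, in rising order of the reaction energy in electronic energy between the separate, relaxed molecules of the two sides at ωB97M-V/def2-TZVP//B3LYP-D3(BJ)/def2-SVP in the gas phase: the exo ortho path, -34.8 kcal/mol, and the exo meta path, -34.3 kcal/mol, and the endo ortho path, -34.2 kcal/mol, and the endo meta path, -34.0 kcal/mol, about the same.

Next, the transition states themselves. One definition: by bond order is meant the Wiberg bond order in the IAO basis, at B3LYP-D3(BJ)/def2-SVP. As to position along the way, the transition state is early in all four paths. In the endo ortho case C8-C4 has covered 46% of the way to its product bond order at the transition state of the endo ortho path, and C1-C9 has covered 22% of the way to its product bond order. In the exo ortho case C8-C4 has covered 50% of the way to its product bond order at the transition state of the exo ortho path, and C1-C9 has covered 19% of the way to its product bond order.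

For the meta pairing we write down the figures and leave them as they are. On the exo meta path C1-C4 has covered 44% of the way to its product bond order at the transition state of the exo meta path, and C8-C9 has covered 30% of the way to its product bond order. On the endo meta path C1-C4 has covered 43% of the way to its product bond order at the transition state of the endo meta path, and C8-C9 has covered 29% of the way to its product bond order.

How evenly do the two new bonds grow in each case? The four paths stand, in rising order of the synchronicity at the transition state: the exo ortho path, 0.56; the endo ortho path, 0.66; the endo meta path, 0.80, and the exo meta path, 0.81, about the same.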